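`CC[C:2](=[CH:8]/[CH:10]=[CH2:9])/[CH:7]=[CH:6]\[CH3:11]`

What happens to the barrier of this hydrogen shift when the ethyl group on C2 is swapped for a 4-fluorophenyl group, given that C2 takes no bond to H11?

Structures to begin with. The ethyl member is `C=C/C=C(\C=C/C)CC`, the 4-fluorophenyl member is `C=C/C=C(\C=C/C)c1ccc(F)cc1`, and the labelled step for the ethyl member is `CC[C:2](=[CH:8]/[CH:10]=[CH2:9])/[CH:7]=[CH:6]\[CH3:11]>>CC[C:2](/[CH:8]=[CH:10]\[CH3:9])=[CH:7]/[CH:6]=[CH2:11]`. Walking along the chain gives C11, C6, C7, C2, C8, C10, C9: seven carbons. H11 starts on C11, a methyl end, and finishes on C9, a methylene end. H11-C11 breaks and H11-C9 forms. The double bonds move along the chain as well. C11-C6 rises to a double bond, C7-C2 rises to a double bond, and C8-C10 rises to a double bond. C6-C7 drops to a single bond, C2-C8 drops to a single bond, and C10-C9 drops to a single bond.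

Where is the change, then? C2 is the fourth carbon counted from either end of the chain. It gains and loses no bond to anything, yet two of the bonds whose order changes meet there. Still open: does the barrier respond at all? Does the group alter how H11 is shared between its two carbons? Where does the step end?

Energies next: the level is ωB97M-V/def2-TZVP//B3LYP-D3(BJ)/def2-SVP in the gas phase and the energies are given in electronic energy, unless something else is named; a barrier is counted from the reactant at its lowest located minimum. Between the pair, going from the ethyl member to the 4-fluorophenyl member lowers the barrier in electronic energy above the reactant at its lowest located minimum at ωB97M-V/def2-TZVP//B3LYP-D3(BJ)/def2-SVP in the gas phase by 1.4 kcal/mol, from 28.5 kcal/mol to 27.1 kcal/mol.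

Now the saddle point of each member. For what comes here, bond orders are Wiberg bond orders in the IAO basis, at B3LYP-D3(BJ)/def2-SVP. Start with H11-C11, the bond that breaks, then take H11-C9, the bond that forms: how do the two stand against each other? In the calculation, at the transition state of the ethyl member, H11-C11 and H11-C9 are about equally far along. On the other side of the pair, at the transition state of the 4-fluorophenyl member, H11-C11 and H11-C9 are about equally far along.

Where does that point sit along the path? Here the transition state is central in both members. Setting the bond changes of the pair side by side, the two members are about the same in the mean share of their change in bond order that the two forming and breaking bonds have made, the share of its change in bond order that H11-C9 has made, the share of its change in bond order that H11-C11 has made and the synchronicity, all at the transition state.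

Then the end of the step. Reactant and product of each member are drawn as the same structure, with the methyl and methylene ends traded. Computed for the pair, the reaction energy in electronic energy between the separate, relaxed molecules of the two sides at ωB97M-V/def2-TZVP//B3LYP-D3(BJ)/def2-SVP in the gas phase for the ethyl member, 0.0 kcal/mol, and that for the 4-fluorophenyl member, 0.0 kcal/mol, are about the same.

Last, back to the barriers, where the barrier in electronic energy above the reactant at its lowest located minimum at B3LYP-D3(BJ)/def2-SVP in the gas phase for the ethyl member, 20.9 kcal/mol, and that for the 4-fluorophenyl member, 20.7 kcal/mol, are about the same.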